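Look at the two molecules as drawn before you think about any energy. `O=[C:8]1C[NH:3]1` is a ring of three atoms: the carbonyl carbon C8, a methylene group, and N3, which carries a hydrogen. `C[N:9]=[C:1]=[NH:6]` is a chain in which C1 is doubly bonded to a nitrogen on each side; N9 bears a methyl group and N6 bears the hydrogen H6.

What has to happen to reach `C[N:9]1[CH:1]=[N:6][NH:3]C[C:8]1=O`? Read it off the labels. N3-C8 breaks, and the small ring opens. N9-C8 forms and N3-N6 forms, so the chain is stitched in between the two atoms that were just parted. There is also a hydrogen to move: N6-H6 breaks and C1-H6 forms. N9-C1, drawn double at the start, drops to a single bond. At the saddle point the reacting atoms form a ring of six atoms.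

Where do the geometries come from? The saddle point and the minima on both sides were optimised at B3LYP-D3(BJ)/def2-SVP, and every other level is a single point on those structures. Two questions are then open. How high is the barrier? And how much does the number depend on the level you name with it?

You need a convention before any energy: barriers are counted from the separated molecules; unless something else is named they are given in electronic energy, in the gas phase, at B3LYP-D3(BJ)/def2-SVP.

Take the shifts one level at a time, starting with the same basis set. Set against B3LYP-D3(BJ)/def2-SVP, B3LYP/def2-SVP//B3LYP-D3(BJ)/def2-SVP raises the barrier, counted from the separated molecules, by 4.3 kcal/mol, both in electronic energy in the gas phase. Now to the second basis set, with two levels to look at. Set against B3LYP-D3(BJ)/def2-SVP, M06-2X/def2-TZVP//B3LYP-D3(BJ)/def2-SVP raises the barrier, counted from the separated molecules, by 6.5 kcal/mol, both in electronic energy in the gas phase. For the remaining level, set against B3LYP-D3(BJ)/def2-SVP, ωB97M-V/def2-TZVP//B3LYP-D3(BJ)/def2-SVP raises the barrier, counted from the separated molecules, by 3.7 kcal/mol, both in electronic energy in the gas phase.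

And the barriers themselves, in that order? The computed values are these: on the geometries optimised at B3LYP-D3(BJ)/def2-SVP, the saddle point's and those of the minima on both sides, the barrier in electronic energy above the separated molecules in the gas phase comes to 63.9 kcal/mol at B3LYP-D3(BJ)/def2-SVP, 68.2 kcal/mol at B3LYP/def2-SVP, 70.4 kcal/mol at M06-2X/def2-TZVP and 67.6 kcal/mol at ωB97M-V/def2-TZVP.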